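How high is the barrier to the ring motion in this molecule? The drawing gives the whole structure.

`C1CN(c2c(C)cccc2)CCC1[CH2:5][N:6]1[CH2:7][CH2:4][CH:2]([N:8]2C(=O)N(C3CCCCC3)C[C@H]2c2ccccc2)[CH2:1][CH2:3]1`

The moving part is the ring C3-C1-C2-C4-C7-N6, completed by the bond from N6 back to C3. The step is a piperidine ring moving out of its chair. C3, C1, C4 and C7 are methylene carbons, and C2 is the only ring carbon with a substituent. That substituent is N8, a nitrogen of a cyclic urea whose other nitrogen bears a cyclohexyl group; the stereocentre of the urea ring is the carbon next to N8, which carries a phenyl group. N6 carries C5, a methylene leading to a second piperidine, whose nitrogen bears a methyl-substituted phenyl ring. The chair is the one in which N8 on C2 is equatorial and C5 on N6 is equatorial. The source of both energies and geometries is a neural network potential, OrbMol v2. A chair stands at the start and a twist-boat at the end.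

The forecaster began from the familiar carbocyclic profile for going from chair to twist-boat and adjusted it for the ring nitrogen, whose shorter bonds and softer torsions were taken to ease both the barrier and the twist-boat penalty a little. It noted that N8 on C2 and C5 on N6 sat across the ring from each other, and reasoned that a twist-boat could keep both in roomy pseudo-equatorial positions, away from any flagpole contact, so the end point would cost little beyond the parent ring strain. For the top it pictured a half-chair-like structure with several torsions close to eclipsed, where the planar N8 and its phenyl-bearing neighbour crowded the hydrogens on C1 and C4 and added some cost. Rotation about the C2-N8 bond, it supposed, could relieve part of that, and N6 could adjust its pyramid to ease the eclipsing on its side. The distant arylpiperidine and cyclohexyl groups were treated as spectators, with only minor changes in gas-phase dispersion contacts. It settled on a barrier near the ordinary value for such a ring and a twist-boat lying about halfway up it.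

Gas-phase electronic energy is meant, counted from the first minimum. The ring crosses a saddle point 12.3 kcal/mol above the start. The path began from a single initial conformer. For the barrier the forecast came to 10.5 kcal/mol, 1.8 kcal/mol too low. The potential aims to copy ωB97M-V with def2-TZVPD. The end lies 6.8 kcal/mol above the start, with a return barrier of 5.5 kcal/mol remaining. On the end minus the start the forecaster offered 5.5 kcal/mol, which is 1.3 kcal/mol too low. Readings of the geometry trace the path. The total pucker of the ring goes from 0.59 Å in the chair to 0.58 Å at the top and to 0.76 Å in the twist-boat. The angle sum at N6 reads 349° at the top, against about 335° in the chair and about 345° in the twist-boat. The opposite chair lies beyond this step and was left out.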